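Start with what the drawing settles, and with nothing beyond it: `COC(=O)[C:1](C#N)=[N+:3]=[N-:4].CS(=O)(=O)[C:8]#[N:2]>>COC(=O)[C@@:1]1(C#N)[N:3]=[N:4][N:2]=[C:8]1S(C)(=O)=O`. On the left, C1 carries an ester group and a cyano group and is also joined to N3, with N4 at the end of that chain. In the partner, C8 carries a methylsulfonyl group and is triple-bonded to N2. On the right, C1-C8 forms and N4-N2 forms, and these two bonds close a ring of five atoms: C1, N3, N4, N2 and C8. C1-N3 drops to a single bond. The cyano group on C1 stays as drawn, whereas C8 and N2 end up joined by a double bond.

The step drawn here, read from left to right, is a 1,3-dipolar cycloaddition of a diazo compound to a cyano group.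

How high is the saddle point on the way to that ring? And does "the barrier" stay one number when the kind of energy changes? A sceptic asks for the terms before accepting any figure: unless something else is named, an energy here is an electronic energy at ωB97M-V/def2-TZVP on geometries from B3LYP-D3(BJ)/def2-SVP in the gas phase and a barrier is counted from the separated molecules.

On those terms, the climb comes out as a 19.8 kcal/mol barrier above the separated molecules, in electronic energy at ωB97M-V/def2-TZVP//B3LYP-D3(BJ)/def2-SVP in the gas phase. What do the vibrations do to this figure? With zero-point energy, the step has a 20.5 kcal/mol barrier above the separated molecules, in electronic energy with zero-point energy at ωB97M-V/def2-TZVP//B3LYP-D3(BJ)/def2-SVP in the gas phase. Passing to enthalpy, the calculation has a 20.0 kcal/mol barrier above the separated molecules, in enthalpy at ωB97M-V/def2-TZVP//B3LYP-D3(BJ)/def2-SVP in the gas phase. And free energy? Here the step carries a 34.1 kcal/mol barrier above the separated molecules, in free energy (harmonic, 1 atm) at ωB97M-V/def2-TZVP//B3LYP-D3(BJ)/def2-SVP in the gas phase.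

That figure treats every vibration as harmonic, and the soft ones deserve a second look. The treatment of low modes after Grimme gives each vibration an entropy between that of a harmonic oscillator and that of a free rotor, closer to the rotor the softer the vibration, while zero-point energy and enthalpy stay harmonic. With this treatment, the saddle point carries a 34.8 kcal/mol barrier above the separated molecules, in free energy (low modes after Grimme, 1 atm) at ωB97M-V/def2-TZVP//B3LYP-D3(BJ)/def2-SVP in the gas phase.

Which standard state lies behind these free energies? Taking the other one, the harmonic treatment yields a 32.2 kcal/mol barrier above the separated molecules, in free energy (harmonic, 1 M) at ωB97M-V/def2-TZVP//B3LYP-D3(BJ)/def2-SVP in the gas phase. On that same standard state, the treatment of low modes yields a 32.9 kcal/mol barrier above the separated molecules, in free energy (low modes after Grimme, 1 M) at ωB97M-V/def2-TZVP//B3LYP-D3(BJ)/def2-SVP in the gas phase.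

Where does the step lead once the ring has closed? The path ends with a reaction energy that comes to 3.0 kcal/mol between the minima at the two ends of the path, in electronic energy at ωB97M-V/def2-TZVP//B3LYP-D3(BJ)/def2-SVP in the gas phase. The calculation also has a reaction energy that comes to 7.3 kcal/mol between the minima at the two ends of the path, in electronic energy at B3LYP-D3(BJ)/def2-SVP in the gas phase.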